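`CO[C:8](=[CH2:3])[O:9][CH2:4][C:7](C(C)C)=[CH2:2]`

Six atoms, C3, C8, O9, C4, C7 and C2, make up the ring in which the bonds change in the reaction `CO[C:8](=[CH2:3])[O:9][CH2:4][C:7](C(C)C)=[CH2:2]>>CO[C:8]([CH2:3][CH2:2][C:7](C(C)C)=[CH2:4])=[O:9]`. C3 and C2 are the two terminal alkene carbons of the reactant, and O9 links C8 to C4. C3-C2 forms and O9-C4 breaks. C8-O9 and C4-C7 each rise to a double bond, while C3-C8 and C7-C2 each drop to a single bond.

The reaction as drawn carries an isopropyl group on C7. The second member, `[CH2:3]=[C:8](OC)[O:9][CH2:4][C:7](=[CH2:2])[Si](C)(C)C`, carries a trimethylsilyl group on that same atom, and nothing else differs. C7 belongs to neither the forming bond nor the breaking bond, yet it stands in the ring and is bonded to both C2 and C4. The varied group therefore sits next to an atom of each of these two bonds.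

What does this exchange do to the barrier, how long are the two bonds at the saddle point, and where does the step end? For the energies, unless the sentence names something else, read every energy as electronic energy at ωB97M-V/def2-TZVP on geometries from B3LYP-D3(BJ)/def2-SVP in the gas phase and every barrier as measured from the reactant at its lowest located minimum. From the trimethylsilyl member to the isopropyl member the barrier in electronic energy above the reactant at its lowest located minimum at ωB97M-V/def2-TZVP//B3LYP-D3(BJ)/def2-SVP in the gas phase goes up by 1.9 kcal/mol, from 24.1 kcal/mol to 26.0 kcal/mol.

The next bond to ask about is C3-C2, which forms at C2, a neighbour of C7. At the saddle point, C3-C2 at the transition state of the trimethylsilyl member, 2.43 Å, is shorter than that bond at the transition state of the isopropyl member, 2.47 Å. Then comes O9-C4, which breaks at C4, the other neighbour of C7. Here, O9-C4 at the transition state of the trimethylsilyl member, 1.83 Å, is shorter than that bond at the transition state of the isopropyl member, 1.87 Å.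

How far has each bond come? For this question, the bond orders are of Wiberg's kind, in the IAO basis, at B3LYP-D3(BJ)/def2-SVP. In the calculation, at the transition state of the isopropyl member, O9-C4 is further along than C3-C2. Across the pair, the two members are about the same in the share of its change in bond order that C3-C2 has made and the share of its change in bond order that O9-C4 has made, all at the transition state. On the position along the path, the transition state is early in both members.

The isopropyl product `[CH2:4]=[C:7]([CH2:2][CH2:3][C:8](=[O:9])OC)C(C)C` holds the new C3-C2 bond, with an ester group at C8 and C4 as a methylene end on C7. For the overall step, the reaction energy in electronic energy between the reactant and the product, each at its lowest located minimum at ωB97M-V/def2-TZVP//B3LYP-D3(BJ)/def2-SVP in the gas phase for the trimethylsilyl member, -35.5 kcal/mol, and that for the isopropyl member, -35.9 kcal/mol, are about the same. In the energies of the optimised structures themselves, the barrier in electronic energy above the reactant at its lowest located minimum at B3LYP-D3(BJ)/def2-SVP in the gas phase for the trimethylsilyl member, 19.9 kcal/mol, is lower than that for the isopropyl member, 21.1 kcal/mol.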